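In the azide `C=C[N:4]=[N+:7]=[N-:1]`, a vinyl group sits on N4, and N7 stands between N4 and the terminal N1. In the alkyne `C[C:6]#[C:2]c1ccccn1`, a methyl group sits on C6 and a pyridine ring sits on C2. Drawn in full, the step is `C=C[N:4]=[N+:7]=[N-:1].C[C:6]#[C:2]c1ccccn1>>C=C[n:4]1[n:7][n:1][c:2](-c2ccccn2)[c:6]1C`. N4-C6 and N1-C2 are the new bonds. The product ring has five atoms, with the vinyl group on N4, the methyl group on C6 and the pyridine ring on C2.

As drawn, from left to right, this step is a 1,3-dipolar cycloaddition of an azide to an alkyne.

The forecaster expected the methyl group on the alkyne to raise the barrier somewhat through weak electron donation. The forecaster thought the pyridyl group would polarise the triple bond. The vinyl group on N4 was expected to lower the azide's reactivity slightly. The forecaster reasoned that the barrier should land slightly above that of a terminal alkyne with a strongly withdrawing group. The forecaster also reasoned that the reaction should run strongly downhill because a triple bond and the azide's cumulated pi system would turn into a ring with two new sigma bonds.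

To put a figure on the climb, unless the sentence names something else, read every energy as electronic energy at ωB97M-V/def2-TZVP on geometries from B3LYP-D3(BJ)/def2-SVP in the gas phase and every barrier as measured from the separated molecules. The calculation finds a barrier of 21.5 kcal/mol above the separated molecules, in electronic energy at ωB97M-V/def2-TZVP//B3LYP-D3(BJ)/def2-SVP in the gas phase. The blind forecast of 24.0 kcal/mol for the barrier in electronic energy above the separated molecules at ωB97M-V/def2-TZVP//B3LYP-D3(BJ)/def2-SVP in the gas phase turned out 2.5 kcal/mol too high.

Now the same saddle point in other kinds of energy. Zero-point energy comes first, with a barrier of 22.1 kcal/mol above the separated molecules, in electronic energy with zero-point energy at ωB97M-V/def2-TZVP//B3LYP-D3(BJ)/def2-SVP in the gas phase. Enthalpy gives a barrier of 21.8 kcal/mol above the separated molecules, in enthalpy at ωB97M-V/def2-TZVP//B3LYP-D3(BJ)/def2-SVP in the gas phase. Harmonic free energy brings a barrier of 33.8 kcal/mol above the separated molecules, in free energy (harmonic, 1 atm) at ωB97M-V/def2-TZVP//B3LYP-D3(BJ)/def2-SVP in the gas phase. The treatment of low modes after Grimme gives each vibration an entropy between that of a harmonic oscillator and that of a free rotor, closer to the rotor the softer the vibration, while zero-point energy and enthalpy stay harmonic. That treatment gives a barrier of 35.0 kcal/mol above the separated molecules, in free energy (low modes after Grimme, 1 atm) at ωB97M-V/def2-TZVP//B3LYP-D3(BJ)/def2-SVP in the gas phase. Changing the standard state gives a barrier of 31.9 kcal/mol above the separated molecules, in free energy (harmonic, 1 M) at ωB97M-V/def2-TZVP//B3LYP-D3(BJ)/def2-SVP in the gas phase for the harmonic treatment. For the low-mode treatment the same change gives a barrier of 33.1 kcal/mol above the separated molecules, in free energy (low modes after Grimme, 1 M) at ωB97M-V/def2-TZVP//B3LYP-D3(BJ)/def2-SVP in the gas phase.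

How far does the figure move from one level of theory to the next? With the saddle point and the minima on both sides kept as optimised at B3LYP-D3(BJ)/def2-SVP, the barrier in electronic energy above the separated molecules in the gas phase comes to 15.1 kcal/mol at B3LYP-D3(BJ)/def2-SVP, 24.5 kcal/mol at M06-2X/def2-TZVP, 18.9 kcal/mol at PBE0-D3(BJ)/def2-TZVP, 21.3 kcal/mol at ωB97X-D/6-311+G(d,p) and 21.5 kcal/mol at ωB97M-V/def2-TZVP. Going one functional at a time, with B3LYP-D3(BJ)/def2-SVP as the reference, PBE0-D3(BJ)/def2-TZVP//B3LYP-D3(BJ)/def2-SVP gives a barrier, counted from the separated molecules, that is 3.8 kcal/mol higher, in electronic energy in the gas phase. Likewise, with B3LYP-D3(BJ)/def2-SVP as the reference, ωB97X-D/6-311+G(d,p)//B3LYP-D3(BJ)/def2-SVP gives a barrier, counted from the separated molecules, that is 6.2 kcal/mol higher, in electronic energy in the gas phase. And with B3LYP-D3(BJ)/def2-SVP as the reference, M06-2X/def2-TZVP//B3LYP-D3(BJ)/def2-SVP gives a barrier, counted from the separated molecules, that is 9.4 kcal/mol higher, in electronic energy in the gas phase.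

Solvent comes last, with two continuum models for each of two solvents. The barrier, counted from the separated molecules, rises by 1.3 kcal/mol on the way from the gas phase into a conductor-like polarizable continuum model of toluene, at B3LYP-D3(BJ)/def2-SVP, in electronic energy, and the barrier, counted from the separated molecules, moves by 0.3 kcal/mol on the way from the gas phase into the SMD (solvation model based on density) continuum model of toluene, at B3LYP-D3(BJ)/def2-SVP, in electronic energy: the two values count as about the same. Going on to the second solvent, the barrier, counted from the separated molecules, rises by 2.3 kcal/mol on the way from the gas phase into a conductor-like polarizable continuum model of acetonitrile, at B3LYP-D3(BJ)/def2-SVP, in electronic energy, and the barrier, counted from the separated molecules, rises by 1.4 kcal/mol on the way from the gas phase into the SMD (solvation model based on density) continuum model of acetonitrile, at B3LYP-D3(BJ)/def2-SVP, in electronic energy.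

That leaves the product. The path ends with a -71.5 kcal/mol reaction energy between the minima at the two ends of the path, in electronic energy at ωB97M-V/def2-TZVP//B3LYP-D3(BJ)/def2-SVP in the gas phase. The geometry's own level gives a -70.1 kcal/mol reaction energy between the minima at the two ends of the path, in electronic energy at B3LYP-D3(BJ)/def2-SVP in the gas phase. The separated species have a -75.6 kcal/mol reaction energy between the separate, relaxed molecules of the two sides, in electronic energy at ωB97M-V/def2-TZVP//B3LYP-D3(BJ)/def2-SVP in the gas phase. On the reaction energy, the blind forecast of -60.0 kcal/mol for the reaction energy in electronic energy between the separate, relaxed molecules of the two sides at ωB97M-V/def2-TZVP//B3LYP-D3(BJ)/def2-SVP in the gas phase turned out 15.6 kcal/mol too high.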